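`COC[C@H:2]([F:7])[CH2:5][SiH2:4]C`

Let us begin with what sits where. C2 carries F7 and a methoxymethyl group, and its neighbour C5 is a methylene carbon bearing Si4. Si4 carries a methyl group and two hydrogens. Here is the step we want to think through: `COC[C@H:2]([F:7])[CH2:5][SiH2:4]C>>COC[CH:2]=[CH2:5].C[SiH2:4][F:7]`. The step drawn here, read from left to right, is a four-centre beta-elimination of a 2-substituted ethylsilane. Reading the two sides against each other, we see that Si4-F7 forms, Si4-C5 breaks and C2-F7 breaks, while C5-C2 rises to a double bond. Two separate molecules leave the board, `C=CCOC` and `C[SiH2]F`.

What should we look for on the way? From the structures the forecaster reasoned that the silyl group on C5 should push electron density into an emerging empty orbital on C2. The forecaster expected C2-F7 to stretch first while F7 swings toward Si4. Si4-F7 should then be well developed before Si4-C5 lets go. The forecaster argued that silicon must bond to two partners at once in a tight ring, so that cost should fix the height of the barrier. The forecaster concluded that an exothermic step with early fluorine migration should place the transition state near the middle of the path. It expected one continuous stage with no hidden intermediate.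

Now the calculation. What follows is electronic energy at B3LYP-D3(BJ)/def2-SVP in the gas phase, with each barrier counted from the minimum at the reactant end of the path, wherever nothing else is named. For the bonds, the bond orders are of Wiberg's kind, in the IAO basis.

Our eyes go to F7 and Si4: 2% of the way along the stretch of the path in which the bonds change, the electronic energy at B3LYP-D3(BJ)/def2-SVP in the gas phase lies 9.3 kcal/mol above the minimum at the reactant end of the path; Si4-F7 measures 2.42 Å (bond order 0.07), Si4-C5 measures 1.92 Å (0.86), C2-F7 measures 1.42 Å (0.82).

Where does the transition state lie? 50% of the stretch of the path in which the bonds change lies before the transition state. The blind forecast that the transition state would be central holds: the three forming and breaking bonds have made 52% of their change in bond order at the transition state, on average: by that measure (under 40% early, over 60% late) it is central; where it lies on the way, in per cent of the stretch, is another measure.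

How high is it? The climb comes out as a barrier of 34.9 kcal/mol in electronic energy above the minimum at the reactant end of the path at ωB97M-V/def2-TZVP//B3LYP-D3(BJ)/def2-SVP in the gas phase. Beside it stands a barrier of 37.2 kcal/mol in electronic energy above the minimum at the reactant end of the path at B3LYP-D3(BJ)/def2-SVP in the gas phase. The blind forecast of 42.0 kcal/mol for the barrier in electronic energy above the minimum at the reactant end of the path at B3LYP-D3(BJ)/def2-SVP in the gas phase proved 4.8 kcal/mol too high.

Do the three bonds change together or one after the other? C2-F7 is half changed at 46% of the stretch of the path in which the bonds change; Si4-F7 is half changed at 48% of that stretch; Si4-C5 is half changed at 54% of that stretch. At the transition state, Si4-C5 is less advanced than C2-F7. On the sequence at silicon, the blind forecast that Si4-F7 would change before Si4-C5 along the path has the numbers leaning in its favour: they put Si4-F7 ahead, though not by enough on every measure for a firm call. As for the form of the profile, the forecast that the path would run in one stage holds: the path has a single stage.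

We turn to Si4-C5 and C2-F7: 98% of the way along the stretch of the path in which the bonds change, the electronic energy at B3LYP-D3(BJ)/def2-SVP in the gas phase lies 8.8 kcal/mol above the minimum at the reactant end of the path; Si4-F7 measures 1.67 Å (bond order 0.65), Si4-C5 measures 2.71 Å (0.08), C2-F7 measures 2.34 Å (0.02). The point at 98% of that stretch is not the path's end: its energy stands 25.5 kcal/mol above the minimum at the product end of the path. The calculation gives a -16.7 kcal/mol reaction energy in electronic energy between the minima at the two ends of the path at B3LYP-D3(BJ)/def2-SVP in the gas phase.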